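How far along its path does the saddle point of the following step lie, and where does that place it among the steps of its class?

At the reactant end of the path, before any bond has started to change, the molecule is `FC1=CCN=N[C@H]1c1ccccc1`, and the whole step as drawn, with labels on the reacting atoms, is `F[C:3]1=[CH:7][CH2:1][N:2]=[N:4][C@H:8]1c1ccccc1>>F/[C:3]([CH:7]=[CH2:1])=[CH:8]\c1ccccc1.[N:2]#[N:4]`.

As drawn, from left to right, this step is a retro-Diels-Alder loss of dinitrogen from a 3,6-dihydropyridazine to a diene.

The ring that carries the nitrogens has six members: C3, C7, C1, N2, N4 and C8 in that sequence, closed by the link from C8 back to C3. N2 and N4 are adjacent and joined by a double bond, and each is bonded to one ring carbon: N2 to C1, N4 to C8. C3 and C7 are joined by the carbon-carbon double bond of the ring.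

Two groups stand at the reacting atoms. A fluorine atom stands on C3, the carbon bonded to C8. A phenyl group stands on C8, which also carries one hydrogen and is drawn with a defined configuration. C1 is a methylene carbon with two hydrogens, and C7 carries one hydrogen.

Two bonds break in this step, C1-N2 and C8-N4, and each joins a ring carbon to a ring nitrogen. With both gone, N2 and N4 leave as `[N:2]#[N:4]`, in which N4-N2 rises to a triple bond. The four carbons C1, C7, C3 and C8 remain joined as an open chain, the diene `[CH2:1]=[CH:7]/[C:3](F)=[CH:8]/c1ccccc1`. In that chain C1-C7 rises to a double bond, C3-C8 rises to a double bond, and C7-C3 drops to a single bond. No bond forms here between atoms that were unbonded in the reactant.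

The fluorine atom stays on C3, now an inner carbon of the diene, and the phenyl group stays on C8, now a doubly bonded carbon at one end of the diene. C1 is the methylene carbon at the other end. The product is drawn with a defined geometry at C3-C8.

Counted from the minimum at the reactant end of the path, the energies are electronic, at B3LYP-D3(BJ)/def2-SVP in the gas phase; how far a bond has come is measured by the share made of its change in Wiberg bond order from end to end of the path.

The step has a barrier of 5.7 kcal/mol and a reaction energy of -39.3 kcal/mol.

The saddle point in numbers: C1-N2 1.66 Å (bond order 0.73) and C8-N4 1.92 Å (bond order 0.54).

The 337 steps of its class, computed alike, have a median of 39% for how far the two breaking bonds have come at the saddle point, and eight of ten lie between 35% and 41%; here it is 33% on the mean: this step lies under the lower end of that span.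

Halved at the median of their reaction energies, -31.5 kcal/mol, these steps show a median of 38% at the saddle points of the more downhill half and of 39% in the other half: within a point of each other: in this class the two halves do not part; this step is of the more downhill half.

Three classes, computed alike and ordered by their median reaction energies, each with that median and, behind it, the median of how far the bonds have come at its saddle points: 47 steps of the kind an oxidation of a sulfoxide to a sulfone by a peracid: -64.1 kcal/mol, 24%; this step's own class, 337 steps: -31.5 kcal/mol, 39%; 133 steps of the kind an uncatalysed transfer of two hydrogens from an alcohol to a carbonyl group: +6.0 kcal/mol, 51%.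

In this step's class the bonds have come within 4 points of the class's median in eight of ten or more of the steps: so much to allow for on a next step of the class.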